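Look at the board with me: `COC(=O)[C@:3]12[C@@H](Cl)[C@H](C)[C@H:4]([CH:9]=[CH:7]1)[O:5][C:8]2=O>>COC(=O)[C:3]1=[CH:7][CH:9]=[CH:4][C@@H](C)[C@@H]1Cl.O=[C:8]=[O:5]`. Seeing these structures, the forecaster pictured the bridge of the bicycle leaving as carbon dioxide. The step drawn here, read from left to right, is a retro-Diels-Alder loss of carbon dioxide from the bicyclic adduct of a 2-pyrone and an alkene.

Before we follow that thought, read the drawing with me. What holds the bridge in place? Two bonds do. C3-C8 joins the bridgehead C3 to the carbonyl carbon C8, and C4-O5 joins the other bridgehead C4 to the ring oxygen O5. Both of them break in this step. C3 also carries the ester group. Between the bridgeheads lie two saturated carbons, one with the chlorine and one with the methyl group.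

And what becomes of the ring that stays behind? C7-C9 drops to a single bond, while C3-C7 and C9-C4 each rise to a double bond. That gives the diene `COC(=O)C1=CC=C[C@@H](C)[C@@H]1Cl`, a ring of six carbons. On the other side, O5-C8 rises to a double bond, and the bridge departs as `O=C=O`.

Now put the computer out of your mind and follow the forecaster. Which of the two bonds should stretch to the greater distance? The forecaster reasoned that the carbon-oxygen bond would be the weaker and more polar of the two. It argued that O5 would end up as a carbonyl oxygen of the leaving fragment. It also argued that the ester group on C3 could take up electron density as C3-C8 stretched. The forecaster concluded that C4-O5 would be the shorter distance at the transition state, and it concluded that C3-C8 would be the longer one.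

Where on the path would the saddle point lie? The forecaster pictured both breaking bonds stretched to a like degree from their starting lengths. It concluded that the transition state would sit in the central region of the path.

And how high would the climb be? The forecaster reasoned that the ring left behind would be only a cyclohexadiene. It argued that the pull of the step would have to come from the stability of carbon dioxide. From this the forecaster inferred a figure for the free-energy barrier.

Now open the calculation and take one item at a time. What does the optimised structure say of the carbon-carbon bond? It has C3-C8 at 1.55 Å at the reactant end of the path and C3-C8 at 1.86 Å at the transition state. The forecast of 2.25 Å for C3-C8 is 0.39 Å longer than the calculated value.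

On to the bond to oxygen: the computed path runs with C4-O5 at 1.45 Å at the reactant end of the path and C4-O5 at 2.08 Å at the transition state. The forecast of 2.05 Å for C4-O5 is 0.03 Å shorter than the calculated value and counts as a hit. But the forecast that C3-C8 would be the longer distance at the transition state does not hold: C4-O5 is the longer one.

Lengths are one measure, and you can also ask how far each bond has come. By bond order is meant the Wiberg bond order in the IAO basis, by charge the IAO charge, at B3LYP-D3(BJ)/def2-SVP. Around the ring, the saddle point carries a C3-C7 bond order of 1.22 at the transition state, a C9-C4 bond order of 1.37 and a C7-C9 bond order of 1.50. In the departing fragment you find an O5-C8 bond order of 1.51. Set the two breaking bonds side by side: the bond order of C3-C8 at the transition state, 0.52, is larger than that of C4-O5, 0.32. Count each from its own start, and you see that C3-C8 has made 42% of its change in bond order at the transition state, and that C4-O5 has made 65% of its change in bond order. By length and by bond order, the breaking bonds are stretched less evenly than the forecaster pictured, with C4-O5 further along. Now the position of the saddle point. The two breaking bonds have made 53% of their change in bond order on average, and the blind forecast that the transition state would be central holds: the saddle point is central.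

That leaves the energies. The level is ωB97M-V/def2-TZVP//B3LYP-D3(BJ)/def2-SVP in the gas phase and the energies are given in free energy (low modes after Grimme, 1 M), unless something else is named; a barrier is counted from the reactant at its lowest located minimum. For the step as a whole, the calculation arrives at a reaction energy in free energy (low modes after Grimme, 1 M) between the separate, relaxed molecules of the two sides at ωB97M-V/def2-TZVP//B3LYP-D3(BJ)/def2-SVP in the gas phase that comes to -24.1 kcal/mol.

What about a surrounding medium? Going from the gas phase to a conductor-like polarizable continuum model of toluene at B3LYP-D3(BJ)/def2-SVP, in electronic energy, moves the barrier, counted from the reactant at its lowest located minimum, by 0.6 kcal/mol, which counts as about the same. Going from the gas phase to a conductor-like polarizable continuum model of acetonitrile at B3LYP-D3(BJ)/def2-SVP, in electronic energy, lowers the barrier, counted from the reactant at its lowest located minimum, by 1.4 kcal/mol.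

And the barrier itself, which you have been waiting for? Keeping the structures of the saddle point and of the minima on both sides as B3LYP-D3(BJ)/def2-SVP gave them, the barrier in free energy (low modes after Grimme, 1 M) above the reactant at its lowest located minimum in the gas phase is 26.4 kcal/mol at B3LYP-D3(BJ)/def2-SVP, 32.9 kcal/mol at M06-2X/6-311+G(d,p), 31.2 kcal/mol at ωB97X-D/6-311+G(d,p), 33.7 kcal/mol at ωB97X-D/def2-SVP and 33.4 kcal/mol at ωB97M-V/def2-TZVP. The blind forecast of 28.0 kcal/mol for the barrier in free energy (low modes after Grimme, 1 M) above the reactant at its lowest located minimum at ωB97M-V/def2-TZVP//B3LYP-D3(BJ)/def2-SVP in the gas phase lies 5.4 kcal/mol under the calculated value.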